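The question: what path does the reaction `c1ccc([C:1]#[N+:7][S-:2])cc1.CS(=O)(=O)/[CH:3]=[CH:8]/C>>CS(=O)(=O)[C@H:3]1[C:1](c2ccccc2)=[N:7][S:2][C@@H:8]1C` take, where on it does the transition state lie, and how high is its barrier?

Two bonds have to be made: C1-C3, between the carbon that bears the phenyl ring and the alkene carbon that bears the sulfonyl group, and S2-C8, between the terminal sulfur and the alkene carbon that bears the methyl group. C3-C8 drops to a single bond. C1-N7, drawn triple on the left, drops to a double bond. On the left, N7 carries a formal plus charge and S2 a formal minus charge; on the right, both atoms are neutral. The drawn product holds a five-membered ring with nitrogen and sulfur side by side. Going round that ring from C1, one meets N7, S2, C8 and C3, and C3 is bonded back to C1. The phenyl ring stays on C1, the sulfonyl group on C3 and the methyl group on C8, and each of C3 and C8 keeps its hydrogen. As drawn, from left to right, this step is a 1,3-dipolar cycloaddition of a nitrile sulfide to an alkene.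

From here on the numbers come from the calculation. The setting, unless another is named: electronic energy, B3LYP-D3(BJ)/def2-SVP, the gas phase, with a barrier measured from the complex of the two partners. By bond order is meant the Wiberg bond order in the IAO basis, by charge the IAO charge.

The atoms to look at on the path are C1 and C3, and S2 and C8: 3% of the way along the stretch of the path in which the bonds change, the electronic energy at B3LYP-D3(BJ)/def2-SVP in the gas phase lies 6.3 kcal/mol above the complex of the two partners; C1-C3 measures 2.86 Å (bond order 0.03), S2-C8 measures 2.92 Å (0.08).

Where does the transition state lie? The transition state lies at 49% of the stretch of the path in which the bonds change.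

How high is that transition state? The calculation finds a barrier that comes to 14.3 kcal/mol in electronic energy above the complex of the two partners at B3LYP-D3(BJ)/def2-SVP in the gas phase. Beside it stands a barrier that comes to 15.9 kcal/mol in electronic energy above the complex of the two partners at ωB97M-V/def2-TZVP//B3LYP-D3(BJ)/def2-SVP in the gas phase.

How far along their change in bond order do C1-C3 and S2-C8 stand at that point? At the transition state the two forming bonds stand, on average, at 34% of their change in bond order; under 40% counts as early and over 60% as late, so it is early; the per cent of the stretch measures something else, the place on the way. The path has a single stage.

Beyond the transition state, the bonds to look at are again C1-C3 and S2-C8: 76% of the way along the stretch of the path in which the bonds change, the electronic energy at B3LYP-D3(BJ)/def2-SVP in the gas phase lies 2.5 kcal/mol above the complex of the two partners; C1-C3 measures 1.90 Å (bond order 0.71), S2-C8 measures 2.24 Å (0.73). At 76% of that stretch the path is not yet at its end: the energy there lies 31.9 kcal/mol above the minimum at the product end of the path. The step has a reaction energy of -29.4 kcal/mol in electronic energy between the minima at the two ends of the path at B3LYP-D3(BJ)/def2-SVP in the gas phase.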